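`CO[c:6]1o[cH:2][cH:4][cH:8]1.C1CC1[CH:1]=[O:5]>>CO[C@:6]12O[C@H:2]([CH:4]=[CH:8]1)[C@@H:1](C1CC1)[O:5]2`

`Cl[c:6]1o[cH:2][cH:4][cH:8]1.C1CC1[CH:1]=[O:5]>>Cl[C@:6]12O[C@H:2]([CH:4]=[CH:8]1)[C@@H:1](C1CC1)[O:5]2`

The two reactions shown share their class: either one, taken from left to right as drawn, is a hetero-Diels-Alder reaction of a diene with a heterodienophile.

Same in the methoxy member and the chloro member: one left-hand molecule is the aldehyde, with a cyclopropyl ring on C1 and the carbonyl oxygen O5, and the other is a furan whose ring runs through C2, C4, C8, C6 and a ring oxygen that links C6 to C2. The right-hand side of each member is one bridged bicyclic molecule. It has two bonds that the left-hand side lacks: C2-C1 and C6-O5 form. These close a six-membered ring of C2, C1, O5, C6, C8 and C4, and the ring oxygen now bridges C2 and C6. No link between two atoms is gone, but double bonds are. C1-O5 drops to a single bond, and so do C2-C4 and C8-C6. C4-C8 rises to a double bond. The one changed group is the methoxy group of the methoxy member, which is a chlorine atom in the chloro member. On both sides it sits directly on C6, an atom whose bonds change. On the left, C6 is the furan carbon between the ring oxygen and C8. On the right, C6 carries the group, the ring oxygen, O5 and C8.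

Right-hand side less left-hand side, taken between the separate, relaxed molecules of the two sides: that is either member's reaction energy; the same structures, those optimised at B3LYP-D3(BJ)/def2-SVP, are used at both levels; what is compared throughout is the electronic reaction energy in the gas phase; lower means more negative or less positive, and a lower member is named only where the two differ by more than 1.0 kcal/mol.

At M06-2X/def2-TZVP the reaction energy of the methoxy member is -0.7 kcal/mol and that of the chloro member 4.2 kcal/mol; the two differ by 4.9 kcal/mol, with the methoxy member the lower.

For the reaction energy at ωB97M-V/def2-TZVP the calculation returns -3.5 kcal/mol for the methoxy member and 1.6 kcal/mol for the chloro member: the methoxy member is lower in reaction energy by 5.1 kcal/mol.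

On paper, the chloro member's reaction forwards and the methoxy member's backwards add up to an exchange, whose energy is the chloro member's reaction energy less the methoxy member's.

The shifts from M06-2X/def2-TZVP to ωB97M-V/def2-TZVP are -2.8 kcal/mol (the methoxy member) and -2.6 kcal/mol (the chloro member); the difference was +4.9 kcal/mol and becomes +5.1 kcal/mol: a change of 0.2 kcal/mol.

The count for this class covers 527 pairs built from 530 reactions: 0.2 kcal/mol is the median size of a difference's change, 0.7 kcal/mol that of a reaction energy's shift; in eight pairs out of ten the change is 0.5 kcal/mol or less; 373 pairs can be ranked at M06-2X/def2-TZVP, and at ωB97M-V/def2-TZVP the ranking is unchanged in 354, reversed in none and lost, as too close, in 19; that count includes this pair.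

If a further pair from the class is to be judged, the difference at M06-2X/def2-TZVP serves as the estimate at ωB97M-V/def2-TZVP, to within 0.5 kcal/mol eight times out of ten; the ranking is kept in 354 of 373 ranked pairs; for a single reaction energy the median shift is 0.7 kcal/mol, two times the difference's 0.2 kcal/mol or more; what is measured is the change of level, not the error of either level.

This pair: a change of 0.2 kcal/mol in the difference, within the 0.5 kcal/mol that covers eight pairs in ten; the methoxy member stays the lower member, at M06-2X/def2-TZVP and at ωB97M-V/def2-TZVP.

How often such an estimate holds was counted on some computed cases of the class; for further cases it may hold less often.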